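Which bond forms and which breaks in `[Pd+:5](<-[OH:6][B-:3]([c:1]1ccc(F)cc1)(O)O)(<-[P:2](C)(C(C)(C)C)C(C)(C)C)[c:4]1c2CC(C)(CCc2c(n1C)C(NCc1c(c(C)on1)Cn1cccn1)=O)C>>[Pd:5]([c:4]1n(c(C(=O)NCc2noc(c2Cn2cccn2)C)c2c1CC(C)(CC2)C)C)([c:1]1ccc(F)cc1)(<-[OH:6][B:3](O)O)<-[P:2](C(C)(C)C)(C)C(C)(C)C`? The bond Pd5-C1 is completed, and C1-B3 is lost. What happens here is a transmetalation from a bound boronate. Let us read the drawing first and turn to the calculation after the forecast. The source of the geometries and energies is a neural network potential named OrbMol v2. On the drawing, Pd5 carries a positive charge and holds three partners: the pyrrole carbon C4, P2 and O6. The pyrrole ring is fused to a carbocycle and has a methyl group on nitrogen. An amide on its other carbon next to nitrogen leads through a methylene group to an isoxazole bearing a pyrazolylmethyl group. The phosphine is di-tert-butylmethylphosphine, bound through P2. B3 carries a negative charge and holds O6, C1 of a para-fluorophenyl ring and a pair of hydroxy groups. C1 already touches Pd5 at the start, though the drawing shows no bond between the two.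

The forecaster saw a tight ion-pair-like start, with cationic Pd5 holding the borate through O6 and the ring of Pd5, O6, B3 and C1 already preorganised, and judged that the main cost lay in ring strain and in stretching C1-B3 while the aryl ring tilted. The para fluorine took a little from the aryl's donor power, the forecaster reasoned, yet the negatively charged borate stayed strongly nucleophilic and the cationic metal strongly electrophilic. Against that stood the site opposite the phosphine, a poor place for the aryl carbon, along with some crowding from the tert-butyl groups, and the forecaster settled on a modest barrier. The step looked clearly downhill to the forecaster, as charge separation collapsed in the gas phase to a neutral diorganopalladium species holding neutral boric acid through O6 and a strong metal-aryl bond replaced C1-B3. The weak dative O6 contact and the neighbouring aryl groups, the forecaster thought, limited that gain. At the transition state the forecaster pictured a three-centre arrangement, fairly early to middling, with Pd5-C1 only modestly longer than in the product and C1-B3 clearly stretched.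

Now the calculation, starting with the geometry. The potential stands in for ωB97M-V in def2-TZVPD. Around Pd5, C1 faces P2 and O6 faces C4 at the top of the barrier. Pd5-C1 is 2.16 Å at the top of the barrier, against 2.35 Å in the starting form and 2.04 Å in the final form. The guess of 2.25 Å for the forming bond at the saddle point ended up 0.09 Å too long. In the starting form C1-B3 is 1.65 Å, at the top of the barrier 1.96 Å. On the breaking bond at the saddle point the forecaster named 1.90 Å, which is 0.06 Å too short. Pd5-O6 passes from 2.13 Å in the starting form to 2.15 Å at the top of the barrier. In the starting form the angle Pd5-C1-B3 is 86°, at the top of the barrier 77°. The angle C4-Pd5-O6 is 172° in the starting form, 165° at the top of the barrier and 172° in the final form. B3-O6 runs from 1.55 Å through 1.49 Å at the top of the barrier to 1.40 Å.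

The energies come last. The zero is the first minimum, in gas-phase electronic energy. The path takes a climb of 11.9 kcal/mol to the saddle point. The barrier belongs to a single starting conformer. For the barrier the guess came to 10.0 kcal/mol, 1.9 kcal/mol too low. The step ends 5.8 kcal/mol below its start. The final form faces a barrier of 17.7 kcal/mol for the way back. The guess for the end minus the start, -17.0 kcal/mol, came out 11.2 kcal/mol too low. The earlier and later steps of the cycle were left out.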